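Look with me at the groups on the reacting atoms in this drawing: `c1ccc(-c2cc[n:7]cc2)cc1.C[C:9](=[O:3])[O:6][OH:1]>>c1ccc(-c2cc[n+:7]([O-:1])cc2)cc1.C[C:9]([OH:3])=[O:6]`. The step drawn here, read from left to right, is an oxidation of a pyridine at nitrogen to its N-oxide by a peracid.

What do you have on the left? The first molecule is a six-membered pyridine ring with a phenyl group on the ring carbon para to the nitrogen. That nitrogen is N7: its neighbours are two ring carbons, and it carries no hydrogen and no formal charge. The second molecule is peracetic acid. Its carbon C9 bears a methyl group, a double bond to O3 and a single bond to O6. O6 is joined by a single bond to O1, and O1 carries H1.

Which oxygen ends up bound to N7? The drawing says O1, the peroxide oxygen that bears H1, and O6, the one on C9, stays with C9. What must change for that? Two bonds form and two break. N7-O1 forms, and O1-O6 breaks. O1-H1 breaks as well, and H1-O3 is the new bond to that hydrogen, within the same acid molecule. Around C9 the drawing changes too: C9-O3 drops to a single bond, and O6-C9 rises to a double bond.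

What is new on the right? N7 now carries a positive formal charge, and O1, bound to N7 alone, carries a negative one. The other product is acetic acid, whose hydroxyl group is O3 with the former H1.

One level throughout, B3LYP-D3(BJ)/def2-SVP, geometries and harmonic frequencies included; 298.15 K, ideal gases at 1 atm each; in this class two molecules meet at the saddle point; each barrier is taken from the separated molecules. Zero-point energy, thermal enthalpy and entropy all change on the way up; the first two changes, and minus the temperature times the third, make the electronic barrier a free energy of activation. This step has an electronic barrier of 12.0 kcal/mol; in free energy it stands at 21.8 kcal/mol: a correction of +9.8 kcal/mol. By itself the entropy term is +9.9 kcal/mol: two molecules that moved freely are one unit at the saddle point, and that motion is now vibration. In the 58 steps counted for this class the median correction is +10.2 kcal/mol, four in five from +9.7 kcal/mol to +12.4 kcal/mol; this step's correction lies inside that range. Expect a further step's barrier in free energy to be its electronic barrier plus 10.2 kcal/mol, with a margin of 2.2 kcal/mol, as in at least four of five counted steps of the class. Checked on this step itself: 22.2 kcal/mol from the rule, 21.8 kcal/mol from the calculation, a distance of 0.4 kcal/mol, inside the margin.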